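What do the structures themselves say about which group sits where? The drawing is `CC(=O)c1cccc([C:9]#[N+:6][S-:8])c1.Br[C:4]#[CH:5]>>CC(=O)c1cccc(-[c:9]2[n:6][s:8][c:4](Br)[cH:5]2)c1`. On the left, C9 carries a benzene ring with an acetyl group in the meta position. C9 is joined by a triple bond to N6, which bears a positive formal charge, and N6 is bonded to S8, which bears a negative one. In the other molecule, bromine stands on C4 and hydrogen on C5. Which ends meet? The right side answers that: C9 is bonded to C5 and S8 to C4, so bromine stands on the ring carbon next to sulfur and hydrogen on the ring carbon next to C9. Two bonds must form, C9-C5 and S8-C4. The drawn product holds a five-membered ring with one sulfur and one nitrogen in it. As drawn, from left to right, this step is a 1,3-dipolar cycloaddition of a nitrile sulfide to an alkyne.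

A sceptic asks next where any barrier comes from. The saddle point and the minima on both sides were optimised at B3LYP-D3(BJ)/def2-SVP, and each other level in this text is a single point on those geometries. How high is the barrier at the geometry's own level? How much of that number depends on the level chosen? And what becomes of the reaction energy? Energies are given in electronic energy at B3LYP-D3(BJ)/def2-SVP in the gas phase, unless something else is named, and a barrier is counted from the separated molecules.

At the geometry's own level, the calculation finds a barrier in electronic energy above the separated molecules at B3LYP-D3(BJ)/def2-SVP in the gas phase that comes to 7.9 kcal/mol. For the step from left to right it gives a -85.4 kcal/mol reaction energy in electronic energy between the separate, relaxed molecules of the two sides at B3LYP-D3(BJ)/def2-SVP in the gas phase.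

Take the basis set alone: what becomes of these numbers at a level that differs from the geometry's own only there? On those same geometries, the calculation arrives at a barrier in electronic energy above the separated molecules at B3LYP-D3(BJ)/6-31G(d)//B3LYP-D3(BJ)/def2-SVP in the gas phase that comes to 7.9 kcal/mol. Beside it stands a -86.8 kcal/mol reaction energy in electronic energy between the separate, relaxed molecules of the two sides at B3LYP-D3(BJ)/6-31G(d)//B3LYP-D3(BJ)/def2-SVP in the gas phase. In electronic energy in the gas phase, the change from B3LYP-D3(BJ)/def2-SVP to B3LYP-D3(BJ)/6-31G(d)//B3LYP-D3(BJ)/def2-SVP moves the barrier, counted from the separated molecules, by 0.0 kcal/mol, which counts as about the same.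

And what of another functional on the original basis set? Computed on the same geometries, the step has a barrier in electronic energy above the separated molecules at PBE0-D3(BJ)/def2-SVP//B3LYP-D3(BJ)/def2-SVP in the gas phase that comes to 7.7 kcal/mol. For the two sides of the step there is a -95.3 kcal/mol reaction energy in electronic energy between the separate, relaxed molecules of the two sides at PBE0-D3(BJ)/def2-SVP//B3LYP-D3(BJ)/def2-SVP in the gas phase. In electronic energy in the gas phase, the change from B3LYP-D3(BJ)/def2-SVP to PBE0-D3(BJ)/def2-SVP//B3LYP-D3(BJ)/def2-SVP moves the barrier, counted from the separated molecules, by 0.2 kcal/mol, which counts as about the same.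

One level remains, and there functional and basis set are both exchanged. What does it give? On those geometries, the step shows a barrier in electronic energy above the separated molecules at M06-2X/def2-TZVP//B3LYP-D3(BJ)/def2-SVP in the gas phase that comes to 13.8 kcal/mol. Its counterpart for the whole step is a -84.7 kcal/mol reaction energy in electronic energy between the separate, relaxed molecules of the two sides at M06-2X/def2-TZVP//B3LYP-D3(BJ)/def2-SVP in the gas phase. In electronic energy in the gas phase, the change from B3LYP-D3(BJ)/def2-SVP to M06-2X/def2-TZVP//B3LYP-D3(BJ)/def2-SVP raises the barrier, counted from the separated molecules, by 5.9 kcal/mol.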